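`FC(F)(F)C[C:6]1([Cl:7])[N:8]=[N:5]1>>FC(F)(F)C[C:6][Cl:7].[N:8]#[N:5]`

`CC(=O)C[C:6]1([Cl:7])[N:8]=[N:5]1>>CC(=O)C[C:6][Cl:7].[N:8]#[N:5]`

The pair shown is made of two reactions of a single class: from left to right as drawn, a loss of dinitrogen from a diazirine to a carbene each time.

The single change between the two structures is the group on the methylene carbon: the trifluoromethyl member carries a trifluoromethyl group there, the acetyl member an acetyl group. On the left-hand side of each reaction stands one molecule, a diazirine with a three-membered ring of one carbon and two nitrogens. The ring carbon, C6, also bears the chlorine Cl7 and the methylene carbon. On the right-hand side stand two molecules: the carbene, whose C6 has Cl7 and the methylene carbon as its two neighbours, and dinitrogen, made of N5 and N8. C6-N8 and C6-N5 are gone on the right-hand side. N8-N5, drawn double in the ring, is drawn triple in dinitrogen. No new bond joins atoms that stand apart on the left-hand side. In both members, on both sides, the changed group is attached to the methylene carbon, one carbon away from C6.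

A difference of 1.0 kcal/mol or less is too close to call; above that, the lower reaction energy is the more negative or less positive one; the four numbers rest on the structures optimised in the gas phase; neither the kind of energy nor the level changes: each number is an electronic reaction energy at B3LYP-D3(BJ)/def2-SVP; one definition serves both members: right-hand side less left-hand side, taken between the separate, relaxed molecules of the two sides.

The trifluoromethyl member's reaction energy in the gas phase amounts to 15.6 kcal/mol, the acetyl member's to 13.7 kcal/mol; the acetyl member's reaction energy is the lower of the two, by 1.9 kcal/mol.

In a conductor-like polarizable continuum model of toluene, 14.7 kcal/mol is computed as the reaction energy of the trifluoromethyl member, 13.0 kcal/mol as that of the acetyl member: the acetyl member is lower in reaction energy by 1.7 kcal/mol.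

Run the acetyl member's reaction forwards and the trifluoromethyl member's backwards, on paper: the energy of that exchange is the acetyl member's reaction energy less the trifluoromethyl member's.

The shifts from the gas phase to the conductor-like model of toluene are -0.9 kcal/mol (the trifluoromethyl member) and -0.7 kcal/mol (the acetyl member); with its sign, the difference is -1.9 kcal/mol before and -1.7 kcal/mol after the change, 0.2 kcal/mol apart.

From 57 reactions of this class 75 pairs were formed and counted: the median shift of a reaction energy is 0.9 kcal/mol in size, the median change of a difference 0.1 kcal/mol; eight in ten differences change by 0.3 kcal/mol or less; a lower member can be named in the gas phase in 55 pairs: in the conductor-like model of toluene the same member is lower in 54, the other in none, and the call is too close in 1; this pair was itself counted.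

If the pair is a new one of this class, no correction is applied: the difference in the gas phase is taken over in the conductor-like model of toluene, and eight times out of ten that misses by 0.3 kcal/mol or less; of the 55 ranked pairs the ranking survives in 54; single reaction energies are shifted at least twice as much, 0.9 kcal/mol against 0.1 kcal/mol in the median; whether the continuum model is right in itself, these counts do not say.

This pair's own difference changes by 0.2 kcal/mol between the two settings, within the rule's 0.3 kcal/mol; the acetyl member stays the lower member, in the gas phase and in the conductor-like model of toluene.

How often such an estimate holds was counted on some computed cases of the class; for further cases it may hold less often.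

On the same geometries the more reliable ωB97M-V/def2-TZVP gives gas-phase reaction energies of +9.2 kcal/mol for the trifluoromethyl member and +7.5 kcal/mol for the acetyl member.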